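`C[C:6](C)([CH:5]=O)/[C:9](O)=[CH:1]/O`

The bonds that change in this step lie in a ring of four reacting atoms at the saddle point: C1, C5, C6 and C9. The reaction is `C[C:6](C)([CH:5]=O)/[C:9](O)=[CH:1]/O>>C[C:6](C)=[C:9](O)[CH:1](O)[CH:5]=O`. In the reactant `C[C:6](C)([CH:5]=O)/[C:9](O)=[CH:1]/O`, C6 is a quaternary carbon that carries two methyl groups, the formyl carbon C5 and the enediol carbon C9; C9 bears a hydroxyl group and is doubly bonded to C1, which bears the other hydroxyl group. In the product `C[C:6](C)=[C:9](O)[CH:1](O)[CH:5]=O` the formyl group stands on C1. The formyl group thus moves from one end of a three-carbon unit to the other. C6-C5 breaks and C5-C1 forms. C9-C1 drops to a single bond, and C6-C9 rises to a double bond. Reactant and product hold the same kinds of groups: one aldehyde, one carbon-carbon double bond, two hydroxyl groups.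

How high is the barrier of such a shift, and how does its value depend on the level at which it is evaluated? The convention comes before any value: unless something else is named, an energy here is an electronic energy at B3LYP-D3(BJ)/def2-SVP in the gas phase, and a barrier is counted from the minimum at the reactant end of the path. The saddle point and the minima on both sides were optimised at that level, and every other level enters as a single point on those geometries. For the formyl shift, on the geometries optimised at B3LYP-D3(BJ)/def2-SVP, the saddle point's and those of the minima on both sides, the barrier in electronic energy above the minimum at the reactant end of the path in the gas phase comes to 51.9 kcal/mol at B3LYP-D3(BJ)/def2-SVP, 51.8 kcal/mol at B3LYP/def2-SVP, 54.7 kcal/mol at M06-2X/def2-TZVP and 55.8 kcal/mol at ωB97M-V/def2-TZVP.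

The energies of the two end points are a separate matter. At the geometry's own level the calculation gives a reaction energy of 1.3 kcal/mol in electronic energy between the minima at the two ends of the path at B3LYP-D3(BJ)/def2-SVP in the gas phase. With the dispersion term left out the result is a reaction energy of 0.2 kcal/mol in electronic energy between the minima at the two ends of the path at B3LYP/def2-SVP//B3LYP-D3(BJ)/def2-SVP in the gas phase. The next level in the series yields a reaction energy of 2.0 kcal/mol in electronic energy between the minima at the two ends of the path at M06-2X/def2-TZVP//B3LYP-D3(BJ)/def2-SVP in the gas phase. The remaining one returns a reaction energy of 2.0 kcal/mol in electronic energy between the minima at the two ends of the path at ωB97M-V/def2-TZVP//B3LYP-D3(BJ)/def2-SVP in the gas phase.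

What remains are the shifts of the barrier against the geometry's own level, in the same order. As for the dispersion correction, at B3LYP-D3(BJ)/def2-SVP, in electronic energy, the D3(BJ) dispersion term moves the barrier, counted from the minimum at the reactant end of the path, by 0.1 kcal/mol, which counts as about the same. Going from B3LYP-D3(BJ)/def2-SVP to M06-2X/def2-TZVP//B3LYP-D3(BJ)/def2-SVP, in electronic energy in the gas phase, raises the barrier, counted from the minimum at the reactant end of the path, by 2.9 kcal/mol. Going from B3LYP-D3(BJ)/def2-SVP to ωB97M-V/def2-TZVP//B3LYP-D3(BJ)/def2-SVP, in electronic energy in the gas phase, raises the barrier, counted from the minimum at the reactant end of the path, by 3.9 kcal/mol.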